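In `C[Si](C)(C)[C:8]1=[C:9](Cl)[CH2:4][O:6][C:7](=O)[CH2:3]1>>C[Si](C)(C)[C:8]([C:9](Cl)=[CH2:4])=[CH2:3].O=[C:7]=[O:6]`, the six-membered ring on the left carries a trimethylsilyl group on C8 and a chlorine atom on C9, and these two carbons share the ring double bond. Two ring methylene groups stand next to them: C3 is bonded to C8, and C4 is bonded to C9. C3 also holds the carbonyl carbon C7, while C4 holds the ring oxygen O6, which completes the ester group at C7. On the right stand an open-chain diene bearing the same silyl group and chlorine atom, and carbon dioxide. Two bonds must break, C3-C7 and C4-O6. C3-C8 rises to a double bond, C9-C4 rises to a double bond, O6-C7 rises to a double bond, and C8-C9 drops to a single bond. As drawn, from left to right, this step is a retro-hetero-Diels-Alder loss of carbon dioxide from a 3,6-dihydro-2-pyranone to a diene.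

How high is the saddle point of this step, and how does the figure depend on the kind of energy quoted? From which starting point is it counted? As a convention, barriers are counted from the reactant at its lowest located minimum; unless something else is named they are given in electronic energy, in the gas phase, at ωB97M-V/def2-TZVP//B3LYP-D3(BJ)/def2-SVP. The bare electronic energy gives a 47.1 kcal/mol barrier in electronic energy above the reactant at its lowest located minimum at ωB97M-V/def2-TZVP//B3LYP-D3(BJ)/def2-SVP in the gas phase.

Vibrational zero-point motion is the next term, and with it the step has a 44.8 kcal/mol barrier in electronic energy with zero-point energy above the reactant at its lowest located minimum at ωB97M-V/def2-TZVP//B3LYP-D3(BJ)/def2-SVP in the gas phase. Seen as a shift, going from electronic energy to electronic energy with zero-point energy at B3LYP-D3(BJ)/def2-SVP in the gas phase lowers the barrier, counted from the reactant at its lowest located minimum, by 2.4 kcal/mol. The enthalpy of activation is the enthalpy difference between the transition state and the reactant, which includes zero-point and thermal energy. For this step the calculation finds a 44.7 kcal/mol barrier in enthalpy above the reactant at its lowest located minimum at ωB97M-V/def2-TZVP//B3LYP-D3(BJ)/def2-SVP in the gas phase. Seen the same way, going from electronic energy to enthalpy at B3LYP-D3(BJ)/def2-SVP in the gas phase lowers the barrier, counted from the reactant at its lowest located minimum, by 2.4 kcal/mol.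

The harmonic treatment yields a 45.5 kcal/mol barrier in free energy (harmonic, 1 atm) above the reactant at its lowest located minimum at ωB97M-V/def2-TZVP//B3LYP-D3(BJ)/def2-SVP in the gas phase. As a shift, going from electronic energy to free energy (harmonic, 1 atm) at B3LYP-D3(BJ)/def2-SVP in the gas phase lowers the barrier, counted from the reactant at its lowest located minimum, by 1.7 kcal/mol. The other standard state brings a 45.5 kcal/mol barrier in free energy (harmonic, 1 M) above the reactant at its lowest located minimum at ωB97M-V/def2-TZVP//B3LYP-D3(BJ)/def2-SVP in the gas phase. The low modes receive a separate treatment in the next figure, a 45.2 kcal/mol barrier in free energy (low modes after Grimme, 1 atm) above the reactant at its lowest located minimum at ωB97M-V/def2-TZVP//B3LYP-D3(BJ)/def2-SVP in the gas phase. Expressed as a shift, going from electronic energy to free energy (low modes after Grimme, 1 atm) at B3LYP-D3(BJ)/def2-SVP in the gas phase lowers the barrier, counted from the reactant at its lowest located minimum, by 1.9 kcal/mol. With the other standard state, this treatment gives a 45.2 kcal/mol barrier in free energy (low modes after Grimme, 1 M) above the reactant at its lowest located minimum at ωB97M-V/def2-TZVP//B3LYP-D3(BJ)/def2-SVP in the gas phase.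

The count can also start elsewhere. The minimum at the reactant end of the path is a starting point of its own, and from there the step has a 47.1 kcal/mol barrier in electronic energy above the minimum at the reactant end of the path at ωB97M-V/def2-TZVP//B3LYP-D3(BJ)/def2-SVP in the gas phase.

Where does the step lead? The step has a reaction energy in electronic energy between the minima at the two ends of the path at B3LYP-D3(BJ)/def2-SVP in the gas phase that comes to -0.9 kcal/mol. The calculation also reports a reaction energy in electronic energy between the minima at the two ends of the path at ωB97M-V/def2-TZVP//B3LYP-D3(BJ)/def2-SVP in the gas phase that comes to -0.1 kcal/mol.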